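Start at the reactant end of the path, where every bond still stands as drawn, and keep your eyes on the structures for a moment. The reaction you are working through is `[CH:5]#[N+:9][CH2-:1].Clc1ccc(C[C:7]#[CH:6])cc1>>Clc1ccc(C[C:7]2=[CH:6][CH2:1][N:9]=[CH:5]2)cc1`. As drawn, from left to right, this step is a 1,3-dipolar cycloaddition of a nitrile ylide to an alkyne. Take the ylide `[CH:5]#[N+:9][CH2-:1]` and read it from left to right: C5 carries one hydrogen and a triple bond to N9, N9 bears the formal positive charge, and C1 is the methylene end with the formal negative charge. Now take the alkyne `[CH:6]#[C:7]Cc1ccc(Cl)cc1`: C6 is the terminal carbon with its hydrogen, and C7 is the inner carbon of the triple bond. A methylene group joins C7 to a benzene ring, and that ring has a chlorine para to the methylene group.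

Now compare the two sides of the arrow, as you would at the board. C5-C7 forms and C1-C6 forms, so the two ends of the ylide are tied to the two carbons of the alkyne. C7-C6, drawn triple in the alkyne, and C5-N9, drawn triple in the ylide, are both drawn double in the product. The product holds a five-membered ring with one nitrogen in it, and the benzene ring with its chlorine stands unchanged on both sides of the arrow.

Two conventions need fixing before any number comes in. What follows is electronic energy at B3LYP-D3(BJ)/def2-SVP in the gas phase, with each barrier counted from the complex of the two partners, wherever nothing else is named. By bond order is meant the Wiberg bond order in the IAO basis, by charge the IAO charge.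

Two pairs of atoms now deserve your attention: C5 with C7, and C1 with C6. Where do these four atoms stand at the stop you reach now? At 25% of the stretch of the path in which the bonds change, the electronic energy at B3LYP-D3(BJ)/def2-SVP in the gas phase is 11.9 kcal/mol above the complex of the two partners, with C5-C7 at 2.45 Å (bond order 0.20), C1-C6 at 2.47 Å (0.21).

Where does the transition state lie? 26% of the stretch of the path in which the bonds change lies before the transition state. And by bond order? The two forming bonds have made 20% of their change in bond order at the transition state, on average: by that measure (under 40% early, over 60% late) it is early; where it lies on the way, in per cent of the stretch, is another measure. How high is it? The calculation gives a barrier that comes to 12.0 kcal/mol in electronic energy above the complex of the two partners at B3LYP-D3(BJ)/def2-SVP in the gas phase. Beside it stands a barrier that comes to 12.9 kcal/mol in electronic energy above the complex of the two partners at ωB97M-V/def2-TZVP//B3LYP-D3(BJ)/def2-SVP in the gas phase.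

Do the two forming bonds change together or one after the other? Along the path C1-C6 and C5-C7 change together. At what point of the stretch does each bond get to the middle of its change? C1-C6 reaches half of its change at 47% of the stretch of the path in which the bonds change, and C5-C7 reaches half of its change at 51% of that stretch.

Turn now to C5-C7 and C1-C6 at a point beyond the saddle. At 75% of the stretch of the path in which the bonds change, the electronic energy at B3LYP-D3(BJ)/def2-SVP in the gas phase is 35.4 kcal/mol below the complex of the two partners, with C5-C7 at 1.86 Å (bond order 0.83), C1-C6 at 1.91 Å (0.84). The path goes on beyond the point at 75% of that stretch: the energy there is still 51.1 kcal/mol above the minimum at the product end of the path. The step has a -86.5 kcal/mol reaction energy in electronic energy between the minima at the two ends of the path at B3LYP-D3(BJ)/def2-SVP in the gas phase.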